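A: The forecaster had the structures, the list of bonds that change and the question in front of it; it saw no number of the calculation. The drawn step was this one: `c1cc(S(=O)(NC([C@H]2[C@H]([C@]([NH2+:6]CCC)(OCC(F)(F)F)[O-:3])[C@@H]3[C@@H](O)[C@H]([C@H]2CC3)O)=O)=O)ccc1C.[nH:9]1[c:10](cccc1)=[O:2]>>[OH:3][C@@]([C@H]1[C@H](C(NS(c2ccc(cc2)C)(=O)=O)=O)[C@@H]2CC[C@H]1[C@H]([C@H]2O)O)([NH:6]CCC)OCC(F)(F)F.c1c[n:9][c:10]([OH:2])cc1`.

B: What can anyone read off that drawing?

A: The substrate carries a positively charged N6 and a negatively charged O3 on one tetrahedral carbon, and a trifluoroethoxy group sits on that same carbon. The pyridone has H9 on the ring nitrogen N9 and a carbonyl oxygen O2 on C10. Two bonds form, O3-H9 and H6-O2, and two break, N6-H6 and N9-H9. The step is a proton relay via 2-pyridone that turns a zwitterionic tetrahedral adduct into the neutral one.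

B: How did the forecaster reason toward a barrier?

A: The forecaster reasoned that charge separation would be very costly in the gas phase, so the reactant side should lie high in energy. It argued that O3 would remain a far stronger base than N9 would be an acid. It also thought the ammonium would be made more acidic by the adjacent electron-poor carbon. Both transfers should have a strong driving force, and that should press the barrier down.

B: And the two breaking bonds at the transition state?

A: The forecaster judged that the alkoxide would pull hardest, so H9 should leave N9 substantially. It pictured N9-H9 well stretched, past the midpoint of its transfer. It expected N6-H6 to be moderately stretched, with H6 in flight toward O2.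

B: Now the calculation. What stands behind its numbers?

A: OrbMol v2 (a neural network potential) supplied the energies and coordinates. Values are gas-phase free energy (low modes treated after Grimme, at 298 K and 1 atm), measured from the starting minimum; at the reactant end the molecules form one complex. One conformer and arrangement of the partners was followed, and a lower one is not ruled out.

B: How high is the step?

A: The calculation yields a 1.2 kcal/mol barrier. The blind forecast of 3.0 kcal/mol for the barrier turned out 1.8 kcal/mol too high.

B: And the reaction energy?

A: The step comes with a reaction energy of -3.0 kcal/mol, from the first minimum to the last, with the products still together as one complex.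

B: What about the two forming bonds?

A: O3-H9 at the transition state, 1.16 Å, is shorter than H6-O2, 1.36 Å. The products have O3-H9 of length 0.99 Å at the path's product end and an H6-O2 distance of 1.00 Å at the product end.

B: Can bond orders add to those lengths?

A: GFN2-xTB gave the Wiberg bond orders. The saddle point has an O3-H9 bond order of 0.49 at the saddle point and an H6-O2 bond order of 0.29. In the pyridone ring the computed structure shows an O2-C10 bond order of 1.35.

B: Turn to the bond on the ammonium side.

A: Its bond order comes out as an N6-H6 bond order of 0.59. For its length the computed structures have N6-H6 at 1.05 Å at the reactant end and an N6-H6 distance of 1.16 Å at the saddle point. The guess of 1.22 Å for N6-H6 ended up 0.06 Å too long.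

B: And the bond on the ring nitrogen?

A: Its bond order stands at an N9-H9 bond order of 0.38. The geometries there give N9-H9 measuring 1.05 Å at the reactant end of the path and an N9-H9 distance of 1.33 Å in the transition state. The guess of 1.45 Å for N9-H9 turned out 0.12 Å too long. The potential mimics ωB97M-V with def2-TZVPD. The energy of the saddle point was lowered by three tenths of a kcal/mol, a shift fitted to DFT on related steps.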